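Bonds to make in `O=C1CC[N+:5](=[CH2:2])[N-:6]1.COC[CH:7]=[CH2:8]>>COC[C@@H:7]1[N:6]2C(=O)CC[N:5]2[CH2:2][CH2:8]1`: C2-C8 and N6-C7. Nothing in the drawing comes apart completely. C2-N5 drops to a single bond, and C8-C7 drops to a single bond in the same step. As drawn, from left to right, this step is a 1,3-dipolar cycloaddition of an azomethine imine to an alkene.

Reading the partners. The left one, `[CH2:2]=[N+:5]1CCC(=O)[N-:6]1`, is a five-membered ring made of a carbonyl carbon, two methylene carbons and both nitrogens. N5 carries the plus charge and the methylene C2 outside the ring; N6 carries the minus charge and is bonded to the carbonyl carbon. The right one, `[CH2:8]=[CH:7]COC`, is a terminal alkene: C8 is the bare methylene end and C7 carries the methoxymethyl group. C2 joins C8 and N6 joins C7, so a new ring closes through C2, N5, N6, C7 and C8. In `COC[C@H:7]1[CH2:8][CH2:2][N:5]2CCC(=O)[N:6]12` that new ring has five members, it shares both nitrogens with the old ring, both formal charges are gone, and C7 is a stereocentre.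

The saddle point on the way there is the exo one. It and the minima on both sides were optimised at B3LYP-D3(BJ)/def2-SVP, and every other level in these notes is a single point on those geometries. How high is that saddle point, and how far does the number differ from level to level? And the reaction energy?

Here the level is B3LYP-D3(BJ)/def2-SVP in the gas phase, energies are told in electronic energy and a barrier is measured from the separated molecules, save where something else is named. The calculation gives a barrier of 3.4 kcal/mol above the separated molecules, in electronic energy at B3LYP-D3(BJ)/def2-SVP in the gas phase. For the step as a whole it finds a -47.5 kcal/mol reaction energy between the separate, relaxed molecules of the two sides, in electronic energy at B3LYP-D3(BJ)/def2-SVP in the gas phase.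

What does a single point at B3LYP-D3(BJ)/def2-TZVP make of this step? It comes to a barrier of 7.8 kcal/mol above the separated molecules, in electronic energy at B3LYP-D3(BJ)/def2-TZVP//B3LYP-D3(BJ)/def2-SVP in the gas phase. The step also carries a -37.9 kcal/mol reaction energy between the separate, relaxed molecules of the two sides, in electronic energy at B3LYP-D3(BJ)/def2-TZVP//B3LYP-D3(BJ)/def2-SVP in the gas phase. Set against B3LYP-D3(BJ)/def2-SVP, B3LYP-D3(BJ)/def2-TZVP//B3LYP-D3(BJ)/def2-SVP raises the barrier, counted from the separated molecules, by 4.4 kcal/mol; both barriers are in electronic energy in the gas phase.

What does the next single point make of this step? It yields a barrier of 8.9 kcal/mol above the separated molecules, in electronic energy at M06-2X/def2-TZVP//B3LYP-D3(BJ)/def2-SVP in the gas phase. Alongside that stands a -45.8 kcal/mol reaction energy between the separate, relaxed molecules of the two sides, in electronic energy at M06-2X/def2-TZVP//B3LYP-D3(BJ)/def2-SVP in the gas phase. Set against B3LYP-D3(BJ)/def2-SVP, M06-2X/def2-TZVP//B3LYP-D3(BJ)/def2-SVP raises the barrier, counted from the separated molecules, by 5.5 kcal/mol; both barriers are in electronic energy in the gas phase.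

And the last single point? It yields a barrier of 2.3 kcal/mol above the separated molecules, in electronic energy at PBE0-D3(BJ)/def2-SVP//B3LYP-D3(BJ)/def2-SVP in the gas phase. Alongside that stands a -56.4 kcal/mol reaction energy between the separate, relaxed molecules of the two sides, in electronic energy at PBE0-D3(BJ)/def2-SVP//B3LYP-D3(BJ)/def2-SVP in the gas phase.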